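The forecaster's first thought would go to the bridge in the structure on the left, a lactone link spanning a six-membered carbon ring.

The step as drawn is `COC(=O)[C:4]1=[CH:2][C@@H:9]2[C@H](OC(C)=O)C[C@H:6]1[O:8][C:3]2=O>>COC(=O)[C:4]1=[CH:6]C[C@@H](OC(C)=O)[CH:9]=[CH:2]1.O=[C:3]=[O:8]`. As drawn, from left to right, this step is a retro-Diels-Alder loss of carbon dioxide from the bicyclic adduct of a 2-pyrone and an alkene.

What do the structures show? On the left, the ring holds a double bond between C4 and C2, and the ester group stands on C4. C3 is attached to C9, O8 is attached to C6, and O8 and C3 are joined to each other to complete the bridge. The acetate group stands on the ring carbon next to C9, and one methylene separates that carbon from C6. C9-C3 and C6-O8 are the two bonds that break. On the right, the ring keeps its six atoms, with C4-C6 and C9-C2 drawn as double bonds and C2-C4 drawn as a single bond. C3 and O8 leave with the second oxygen atom as carbon dioxide, and O8-C3 goes from a single to a double bond.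

What would a reader of these structures make of the two breaking bonds? The forecaster reasoned that C6-O8 should be polarised, with negative charge gathering on O8 and positive character on C6 beside the alkene at C4. It thought of C9-C3 as a nonpolar bond between a saturated carbon and the carbonyl carbon.

What should the climb cost? The forecaster argued that two single bonds would have to be largely broken before any new double bond could be gained, and that the ester and acetate groups should ease the climb only somewhat. The forecaster judged that the step should give off enthalpy in moderation. The forecaster concluded that both bonds should be partway broken at the saddle point, and that the transition state should be central. The forecaster inferred a figure for the barrier and a length for each of the two bonds.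

The carbon-carbon bond of the bridge is the first question for the calculation. The optimised structures have a C9-C3 distance of 1.53 Å at the reactant end of the path and a C9-C3 distance of 1.83 Å at the transition state. The forecast of 2.28 Å for C9-C3 was 0.45 Å too long.

The carbon-oxygen bond of the bridge is the second question. Its two structures give a C6-O8 distance of 1.45 Å at the reactant end of the path and a C6-O8 distance of 2.15 Å at the transition state. The forecast of 2.10 Å for C6-O8 was 0.05 Å too short, which counts as a hit.

How high is the climb? Barriers are counted from the minimum at the reactant end of the path; unless something else is named they are given in enthalpy, in the gas phase, at ωB97M-V/def2-TZVP//B3LYP-D3(BJ)/def2-SVP. For the whole step the calculation has a reaction energy in enthalpy between the minima at the two ends of the path at ωB97M-V/def2-TZVP//B3LYP-D3(BJ)/def2-SVP in the gas phase that comes to -7.8 kcal/mol. On the geometries optimised at B3LYP-D3(BJ)/def2-SVP, the saddle point's and those of the minima on both sides, the barrier in enthalpy above the minimum at the reactant end of the path in the gas phase comes to 29.2 kcal/mol at B3LYP-D3(BJ)/def2-SVP, 38.0 kcal/mol at M06-2X/6-31G(d), 34.6 kcal/mol at PBE0-D3(BJ)/def2-SVP, 34.2 kcal/mol at ωB97X-D/def2-TZVP and 35.6 kcal/mol at ωB97M-V/def2-TZVP. The blind forecast of 32.0 kcal/mol for the barrier in enthalpy above the minimum at the reactant end of the path at ωB97M-V/def2-TZVP//B3LYP-D3(BJ)/def2-SVP in the gas phase was 3.6 kcal/mol too low.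

How far has each bond come at the saddle point? The charges are IAO charges and the bond orders are of Wiberg's kind, in the IAO basis, at B3LYP-D3(BJ)/def2-SVP. The two breaking bonds stand at a C9-C3 bond order of 0.55 at the transition state and a C6-O8 bond order of 0.28. The ring bonds stand at a C9-C2 bond order of 1.29, a C4-C6 bond order of 1.37 and a C2-C4 bond order of 1.39. The departing unit carries an O8-C3 bond order of 1.52. C9-C3 has made 41% of its change in bond order, and C6-O8 has made 69% of its change in bond order. The two breaking bonds have made 55% of their change in bond order on average. The blind forecast that the transition state would be central holds: this is a central transition state.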